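How does this step run, and how much does it cost: `O=C(C(F)(F)F)[C:9]1=[CH:1][CH:7]=[CH:5]C[CH2:4]1>>O=C(C(F)(F)F)[C:9]1=[CH:4]C[CH2:5][CH:7]=[CH:1]1`?

Start with what the drawing shows. The trifluoroacetyl group sits on C9. C9 is bonded to C4, a saturated ring carbon that carries H4. From C9 a diene runs through C1 and C7 out to C5, with double bonds C9-C1 and C7-C5. A methylene carbon joins C5 back to C4. The ring has six atoms. Comparing the two sides, H4-C4 breaks and H4-C5 forms. C4-C9 rises to a double bond and C1-C7 rises to a double bond, while C9-C1 and C7-C5 each drop to a single bond. The step drawn here, read from left to right, is a [1,5]-sigmatropic hydrogen shift.

What should one expect from these structures alone? The forecaster reasoned that the two bonds to H4 would be partly present at the same time. It expected neither bond to run ahead of the other. The forecaster pictured a single transition state with H4 roughly midway between C4 and C5, and it expected no intermediate on the way. The forecaster judged that the step would be close to thermoneutral, so the transition state should lie near the middle of the path. It thought the ring would force a distortion on the shift. The trifluoroacetyl group was thought to polarize the diene and take a little off the barrier of the parent ring.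

Now the calculation. What follows is electronic energy at B3LYP-D3(BJ)/def2-SVP in the gas phase wherever nothing else is named, with each barrier counted from the minimum at the reactant end of the path. By bond order is meant the Wiberg bond order in the IAO basis, by charge the IAO charge.

Take H4 and its two neighbours C4 and C5: at 1% of the stretch of the path in which the bonds change the electronic energy at B3LYP-D3(BJ)/def2-SVP in the gas phase is 19.1 kcal/mol above the minimum at the reactant end of the path, with H4-C5 at 2.07 Å (bond order 0.04), H4-C4 at 1.13 Å (0.87).

Where does the transition state lie? The transition state comes at 51% of the stretch of the path in which the bonds change. The blind forecast that the transition state would be central holds: judged by how far the bond changes have come at the transition state, 51% on average (under 40% early, over 60% late), the transition state is central; the per cent of the stretch says where it lies on the way, which is another measure.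

How high does the path go? The step carries a barrier in electronic energy above the minimum at the reactant end of the path at ωB97M-V/def2-TZVP//B3LYP-D3(BJ)/def2-SVP in the gas phase that comes to 45.7 kcal/mol. Along the path itself the calculation finds a barrier in electronic energy above the minimum at the reactant end of the path at B3LYP-D3(BJ)/def2-SVP in the gas phase that comes to 45.2 kcal/mol. The blind forecast of 35.0 kcal/mol for the barrier in electronic energy above the minimum at the reactant end of the path at B3LYP-D3(BJ)/def2-SVP in the gas phase lies 10.2 kcal/mol under the calculated value.

And do H4-C4 and H4-C5 change together or one after the other? The blind forecast that the two bonds would change together along the path holds: along the path H4-C4 and H4-C5 change together. H4-C4 reaches half of its change at 49% of the stretch of the path in which the bonds change, and H4-C5 reaches half of its change at 52% of that stretch. On the shape of the profile, the blind forecast that the path would run in one stage holds: the path runs in one stage.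

Return to H4-C5 and H4-C4: at 93% of the stretch of the path in which the bonds change the electronic energy at B3LYP-D3(BJ)/def2-SVP in the gas phase is 24.4 kcal/mol above the minimum at the reactant end of the path, with H4-C5 at 1.13 Å (bond order 0.86), H4-C4 at 2.00 Å (0.05). At 93% of that stretch the path is not yet at its end: the energy there lies 20.8 kcal/mol above the minimum at the product end of the path. The calculation gives a reaction energy of 3.6 kcal/mol in electronic energy between the minima at the two ends of the path at B3LYP-D3(BJ)/def2-SVP in the gas phase.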